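The question is how high the barrier of the step `CO[C:1](=[O:9])[N-:2][N+:8]#[C:5]c1ccc([N+](=O)[O-])cc1>>CO[c:1]1[o:9][c:5](-c2ccc([N+](=O)[O-])cc2)[n:8][n:2]1` is, and how far that number differs from level to level.

Start with the left-hand structure and read along its chain. C5 carries a phenyl ring with a nitro group at the opposite ring position, and C5 is triply bonded to N8, which bears a positive formal charge. N8 is bonded to N2, which bears a negative formal charge. N2 is bonded to C1, the carbonyl carbon, and C1 holds both the carbonyl oxygen O9 and a methoxy group. The right-hand structure has a five-membered ring of O9, C1, N2, N8 and C5, with the methoxy group still on C1 and the nitrophenyl group still on C5. The formal charges on N8 and N2 are gone. C5-O9 is the new bond. C1-O9 drops to a single bond, N2-C1 rises to a double bond, and C5-N8 goes from a triple bond to a double bond.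

As drawn, from left to right, this step is a ring closure of an N-acyl nitrile imine to a 1,3,4-oxadiazole. The ring closes through the carbonyl oxygen of the alkoxycarbonyl group on nitrogen, not through that group's alkoxy oxygen.

Two questions are open. How high does the saddle point on the way to C5-O9 stand above the reactant? How far does that height differ at other levels?

The saddle point and the minima on both sides were optimised at B3LYP-D3(BJ)/def2-SVP in the gas phase, and every other level below is a single point on those geometries. What follows is electronic energy at B3LYP-D3(BJ)/def2-SVP in the gas phase wherever nothing else is named, with each barrier counted from the reactant at its lowest located minimum.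

Take the shifts in turn. A change of basis set comes first: from B3LYP-D3(BJ)/def2-SVP to B3LYP-D3(BJ)/6-31G(d)//B3LYP-D3(BJ)/def2-SVP the barrier, counted from the reactant at its lowest located minimum, falls by 2.3 kcal/mol; both barriers are in electronic energy in the gas phase. A change of functional on the same basis set is next: from B3LYP-D3(BJ)/def2-SVP to PBE0-D3(BJ)/def2-SVP//B3LYP-D3(BJ)/def2-SVP the barrier, counted from the reactant at its lowest located minimum, moves by 0.4 kcal/mol, which counts as about the same; both barriers are in electronic energy in the gas phase. A different functional with a different basis set closes the series: from B3LYP-D3(BJ)/def2-SVP to ωB97X-D/6-311+G(d,p)//B3LYP-D3(BJ)/def2-SVP the barrier, counted from the reactant at its lowest located minimum, moves by 0.1 kcal/mol, which counts as about the same; both barriers are in electronic energy in the gas phase.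

Now the barriers themselves, in the same order of levels: keeping the structures of the saddle point and of the minima on both sides as B3LYP-D3(BJ)/def2-SVP gave them, the barrier in electronic energy above the reactant at its lowest located minimum in the gas phase is 11.2 kcal/mol at B3LYP-D3(BJ)/def2-SVP, 8.9 kcal/mol at B3LYP-D3(BJ)/6-31G(d), 11.6 kcal/mol at PBE0-D3(BJ)/def2-SVP and 11.3 kcal/mol at ωB97X-D/6-311+G(d,p).

What remains is the energy between the two ends of the step. The level of the geometry puts it at a reaction energy of -23.1 kcal/mol at B3LYP-D3(BJ)/def2-SVP in the gas phase, in electronic energy, between the reactant and the product, each at its lowest located minimum. The change of basis set brings a reaction energy of -26.1 kcal/mol at B3LYP-D3(BJ)/6-31G(d)//B3LYP-D3(BJ)/def2-SVP in the gas phase, in electronic energy, between the reactant and the product, each at its lowest located minimum. The change of functional brings a reaction energy of -27.3 kcal/mol at PBE0-D3(BJ)/def2-SVP//B3LYP-D3(BJ)/def2-SVP in the gas phase, in electronic energy, between the reactant and the product, each at its lowest located minimum. The final level of the series brings a reaction energy of -28.3 kcal/mol at ωB97X-D/6-311+G(d,p)//B3LYP-D3(BJ)/def2-SVP in the gas phase, in electronic energy, between the reactant and the product, each at its lowest located minimum.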